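Let us start with what the forecaster has in front of it, and take it slowly. It has the two structures, the bonds that change, the level and the medium. Numbers from the calculation stay out of its sight: energies, lengths, bond orders, charges.

We draw the same thing on the board: `c1cc(/[C:1]([CH3:2])=[CH:6]/[CH:5]=[O:9])co1>>c1cc([C:1](=[CH2:2])/[CH:6]=[CH:5]\[OH:9])co1`.

Let us read it from left to right. On the left, C1 carries the furan ring and the methyl carbon C2, and a double bond joins C1 to C6. C6 is joined to C5, and C5 is the carbonyl carbon with O9 on it. H2 is one of the three hydrogens on C2. On the right, the former H2 is bonded to O9, C2 is a terminal methylene carbon doubly bonded to C1, and C6 and C5 are doubly bonded.

As drawn, from left to right, this step is a [1,5] sigmatropic shift of hydrogen from a methyl group, cis to the carbonyl group, to the oxygen of an enone or enal, giving a dienol.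

So the bookkeeping on the board runs like this. H2-C2 breaks and H2-O9 forms. C2-C1 rises to a double bond and C1-C6 drops to a single bond. C6-C5 rises to a double bond and C5-O9 drops to a single bond.

What can be argued from these drawings alone? The forecaster reasoned that the barrier would be set mainly by the cost of stretching H2-C2 while H2-O9 was only partly formed. The forecaster thought that oxygen would take the hydrogen readily as the accepting end. It thought that the furan ring on C1 should lower the barrier slightly. The forecaster argued that the product should be less stable than the reactant, because a carbon-oxygen double bond would be exchanged for a carbon-carbon double bond and an oxygen-hydrogen bond. It reasoned that an uphill step would place the transition state on the product side. It expected H2-C2 to be well stretched there and H2-O9 to be the shorter of the two. It concluded that the transition state would be late.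

Now we turn to the calculation, and we take the climb before the geometry. What follows is electronic energy with zero-point energy at ωB97M-V/def2-TZVP on geometries from B3LYP-D3(BJ)/def2-SVP in the gas phase, with each barrier counted from the minimum at the reactant end of the path, wherever nothing else is named.

How high is the climb? Here the calculation gives a barrier of 26.5 kcal/mol at ωB97M-V/def2-TZVP//B3LYP-D3(BJ)/def2-SVP in the gas phase, in electronic energy with zero-point energy, above the minimum at the reactant end of the path. The blind forecast of 33.0 kcal/mol for the barrier in electronic energy with zero-point energy above the minimum at the reactant end of the path at ωB97M-V/def2-TZVP//B3LYP-D3(BJ)/def2-SVP in the gas phase lies 6.5 kcal/mol over the calculated value. The step as drawn comes with a reaction energy of 10.5 kcal/mol at ωB97M-V/def2-TZVP//B3LYP-D3(BJ)/def2-SVP in the gas phase, in electronic energy with zero-point energy, between the minima at the two ends of the path.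

Next, the top of the path itself. The path has a single stage, and its saddle point has a single imaginary frequency of 1757i cm-1. Of the stretching of the two forming and breaking bonds in the imaginary mode, H2-C2 makes up 47%, and of the stretching of the two forming and breaking bonds in the imaginary mode, H2-O9 makes up 53%.

Take the bond that breaks. The optimised reactant has H2-C2 at 1.10 Å at the reactant end of the path, and the saddle point has H2-C2 at 1.41 Å at the transition state. The forecast of 1.40 Å for H2-C2 is 0.01 Å shorter than the calculated value and counts as a hit.

Turning to the bond that forms, the product has H2-O9 at 0.97 Å at the product end of the path, and the saddle point has H2-O9 at 1.24 Å at the transition state. The forecast of 1.25 Å for H2-O9 is 0.01 Å longer than the calculated value and counts as a hit.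

Lengths give us one view of the saddle point, and bond orders give us another. By bond order is meant the Wiberg bond order in the IAO basis, by charge the IAO charge, at B3LYP-D3(BJ)/def2-SVP. For the two bonds to H2 we find H2-O9 with a bond order of 0.43 at the transition state and H2-C2 with a bond order of 0.43. H2-O9 has covered 53% of the way to its product bond order, and H2-C2 has covered 57% of the way to its product bond order. The calculation adds a synchronicity of 0.96 at the transition state, and H2-C2 and H2-O9 are about equally far along at the transition state.

The heavy-atom chain between the two ends belongs on the board too. On the methyl side we write C2-C1 with a bond order of 1.35 at the transition state and C1-C6 with a bond order of 1.32. On the oxygen side we write C6-C5 with a bond order of 1.43 and C5-O9 with a bond order of 1.42.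

Charges come next, atom by atom, each at the two points. For the migrating hydrogen we have a charge of 0.14 e on H2 at the reactant end of the path and then a charge of 0.27 e on H2 at the transition state. The methyl carbon gives a charge of -0.41 e on C2 at the reactant end of the path and then a charge of -0.46 e on C2 at the transition state. The carbonyl oxygen gives a charge of -0.40 e on O9 at the reactant end of the path and then a charge of -0.42 e on O9 at the transition state.

Where on the path does the saddle point stand? The two forming and breaking bonds have made 55% of their change in bond order on average. The blind forecast that the transition state would be late does not hold: this is a central transition state.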